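Which groups sit at the reacting atoms? The step as drawn is `C[C@@:8]1(c2cccc(Cl)c2)[CH2:7][C:2](=O)[O:6]1>>C[C:8](c1cccc(Cl)c1)=[CH2:7].O=[C:2]=[O:6]`. C8 carries a methyl group and a chlorophenyl ring, C7 is a methylene carbon, C2 is the carbonyl carbon of the lactone, and O6 is the ring oxygen.

As drawn, from left to right, this step is a loss of carbon dioxide from a beta-lactone ([2+2] cycloreversion to an alkene).

What is the molecule on the left? It is `C[C@@]1(c2cccc(Cl)c2)CC(=O)O1`, a beta-lactone. The lactone ring has four members, one of them oxygen. Its quaternary carbon is drawn with a defined configuration, and on the benzene ring the chlorine stands meta to that carbon.

What stands on the right? Two molecules: `C=C(C)c1cccc(Cl)c1`, an alpha-methylstyrene with a meta chlorine, and `O=C=O`, carbon dioxide.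

Which bonds are gone? C7-C2 breaks and C8-O6 breaks. The four ring atoms part into two pairs: C8 stays with C7 in the alkene, and C2 stays with O6 in carbon dioxide.

What is new on the product side? No atoms are joined that were apart in the lactone. C7-C8 rises to a double bond, and C8 as an alkene carbon keeps no drawn configuration. O6-C2 rises to a double bond, which leaves C2 doubly bonded to both its oxygens.

For both reaction energies the reactant side's energy is taken off the product side's: a difference between the separate, relaxed molecules of the two sides; the geometries, the harmonic frequencies and the energies all come from one level, B3LYP-D3(BJ)/def2-SVP in the gas phase; in this class one molecule becomes two; 298.15 K, every species an ideal gas at 1 atm. In electronic energy the reaction energy is -8.6 kcal/mol, in free energy -22.0 kcal/mol: this step's correction comes to -13.4 kcal/mol. The entropy term alone comes to -11.9 kcal/mol: two molecules move and turn freely where one did, and what was vibration is now free motion; the remaining -1.5 kcal/mol of the correction comes from zero-point energy and thermal enthalpy. Class aside, over 8,144 computed steps in which one molecule becomes two, none larger than 24 non-hydrogen atoms, the median correction is -15.1 kcal/mol, four in five from -17.1 kcal/mol to -13.3 kcal/mol; where no class is known, take 15.1 kcal/mol off the electronic reaction energy and keep a margin of 2.0 kcal/mol. That margin comes from the steps counted, most of which lose a small molecule, and does not hold for every class: many steps that split a molecule take off about 18 kcal/mol. For the 172 steps counted in this class alone the correction has a median of -13.4 kcal/mol and spans -14.3 kcal/mol to -13.1 kcal/mol in four cases of five; the step told here stands inside that range. For a further step of the class: take 13.4 kcal/mol off its electronic reaction energy to obtain the one in free energy; margin 0.9 kcal/mol, that range's farthest reach from its median; a margin here is on the correction alone, not on the reaction energy's own accuracy. Here the rule by the count of molecules yields -23.7 kcal/mol and the calculation -22.0 kcal/mol: a gap of 1.7 kcal/mol, inside that rule's margin of 2.0 kcal/mol. With the class's median, -8.6 kcal/mol less 13.4 kcal/mol, the estimate for this step, -22.0 kcal/mol, meets the computed value to the tenth; the nearer estimate is the class's.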